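How high is the barrier of this step, and how much does it depend on the way it is calculated?

Start with the groups on and next to the reacting atoms in the reaction as drawn: `CS[C:7](=[S:1])[O:9][C@@H:6](C(C)=O)[CH2:8]c1ccccc1>>CS[C:7]([SH:1])=[O:9].CC(=O)/[CH:6]=[CH:8]/c1ccccc1`.

As drawn, from left to right, this step is a Chugaev elimination.

Take the reactant, `CS[C:7](=[S:1])[O:9][C@H:6]([CH2:8]c1ccccc1)C(C)=O`, piece by piece along its chain. C7 carries three groups: a methylsulfanyl group, the doubly bonded sulfur S1, and the oxygen O9. O9 links C7 to C6. C6 is a stereocentre, and it bears one hydrogen and an acetyl group. Next to C6 stands C8, a methylene carbon with a phenyl group on it, and H8 is one of the two hydrogens on C8. S1 and H8 therefore sit at the two ends of a chain that runs through C7, O9, C6 and C8.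

As drawn, one bond forms and two break. H8-S1 forms and C8-H8 breaks, which takes H8 from carbon to sulfur. C6-O9 breaks, and this cuts the reactant into two molecules. At the saddle point, the reacting atoms S1, C7, O9, C6, C8 and H8 form a ring of six atoms. The methylsulfanyl, acetyl and phenyl groups take part in none of the bond changes.

One product is `CS[C:7](=[O:9])[SH:1]`: O9-C7 rises to a double bond, C7-S1 drops to a single bond, and S1 now bears the former H8. The other product is `CC(=O)/[CH:6]=[CH:8]/c1ccccc1`: C8-C6 rises to a double bond, drawn trans, with the acetyl group on C6 and the phenyl group on C8.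

Counted from the reactant at its lowest located minimum: electronic energies, gas phase, geometries from B3LYP-D3(BJ)/def2-SVP throughout.

+6.8 kcal/mol: by so much this step's barrier moves from B3LYP-D3(BJ)/def2-SVP, 35.1 kcal/mol, to ωB97M-V/def2-TZVP, 41.9 kcal/mol.

Its class, 73 steps computed alike, has a median of +6.2 kcal/mol for that change, with eight of ten from +5.4 kcal/mol to +7.7 kcal/mol: this step lies inside that span.

A next step of this class computed alike: its barrier at B3LYP-D3(BJ)/def2-SVP plus the class's median, give or take 1.5 kcal/mol, is what to expect at ωB97M-V/def2-TZVP: it held in eight of ten or more of these steps.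

This step's own sum, 41.3 kcal/mol, misses its barrier at ωB97M-V/def2-TZVP by 0.6 kcal/mol: within the allowance; taken as it is, the barrier at B3LYP-D3(BJ)/def2-SVP misses that at ωB97M-V/def2-TZVP by 6.8 kcal/mol; this step is one of the 73 steps counted.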